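`O=[C:9]=[CH:6]Br.CCC[CH:7]=[O:1]`

Start with what the drawings can tell without any calculation. In the ketene `O=[C:9]=[CH:6]Br`, C6 bears a bromine and a hydrogen, and C9 bears only its oxygen. Each aldehyde partner brings C7, doubly bonded to O1, with a hydrogen and one varied group on C7. All four members run the same reaction, drawn here for the propyl case: `O=[C:9]=[CH:6]Br.CCC[CH:7]=[O:1]>>CCC[C@@H:7]1[C@@H:6](Br)[C:9](=O)[O:1]1`. Two bonds form, C6-C7 and C9-O1, while C6-C9 drops to a single bond and C7-O1 drops to a single bond. Every product is drawn as a four-membered lactone that keeps the bromine.

What, then, differs? Only the group on C7, which sits directly on a reacting atom. The four aldehydes are `CCC[CH:7]=[O:1]` with a propyl group, `[O:1]=[CH:7]c1cc(F)cc(F)c1` with a 3,5-difluorophenyl group, `[O:1]=[CH:7]C1CCC1` with a cyclobutyl group and `COC([CH:7]=[O:1])OC` with a dimethoxymethyl group. Propyl and cyclobutyl hold only carbon and hydrogen, and each joins C7 through a saturated carbon. That carbon is a methylene in the chain and a ring carbon in the cyclobutyl group. The 3,5-difluorophenyl group is a benzene ring bearing two fluorines. The dimethoxymethyl group places one carbon between C7 and two methoxy oxygens.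

What could one guess from these drawings alone? The forecaster reasoned that the two oxygens near C7 would pull on the aldehyde carbon and help C6 bond to it. It expected the lowest barrier for the dimethoxymethyl member. The forecaster judged that the propyl member would come next, with its plain flexible chain. The forecaster judged that the cyclobutyl member would sit slightly above propyl, with a branched ring on C7 that would get in the way of the incoming C6. The forecaster argued that the 3,5-difluorophenyl member would have the highest barrier, because the carbonyl would give up its conjugation with the ring on the way to the transition state.

A guess from drawings needs testing against energies, and energies need a stated convention. The level is ωB97M-V/def2-TZVP//B3LYP-D3(BJ)/def2-SVP in the gas phase and the energies are given in electronic energy, unless something else is named; a barrier is counted from the separated molecules. How high, then, are the four barriers? The blind forecast that the barriers would rise in the order the dimethoxymethyl member, the propyl member, the cyclobutyl member and the 3,5-difluorophenyl member does not hold: in rising order of the barrier in electronic energy above the separated molecules at ωB97M-V/def2-TZVP//B3LYP-D3(BJ)/def2-SVP in the gas phase: the dimethoxymethyl member, 15.8 kcal/mol; the cyclobutyl member, 17.0 kcal/mol; the 3,5-difluorophenyl member, 18.4 kcal/mol, and the propyl member, 18.7 kcal/mol, about the same. Across the series the calculation finds a range of 2.9 kcal/mol between the lowest and the highest value of the barrier in electronic energy above the separated molecules at ωB97M-V/def2-TZVP//B3LYP-D3(BJ)/def2-SVP in the gas phase in the series.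

Which other quantity changes from member to member along with that climb? One candidate to test is the energy of the whole reaction. In rising order of the reaction energy in electronic energy between the separate, relaxed molecules of the two sides at ωB97M-V/def2-TZVP//B3LYP-D3(BJ)/def2-SVP in the gas phase: the dimethoxymethyl member, -41.3 kcal/mol; the cyclobutyl member, -38.2 kcal/mol; the propyl member, -36.8 kcal/mol; the 3,5-difluorophenyl member, -33.8 kcal/mol. Does the reaction energy go along with the barrier here? Among the four members, in every pair that differs in both, the lower barrier in electronic energy above the separated molecules at ωB97M-V/def2-TZVP//B3LYP-D3(BJ)/def2-SVP in the gas phase goes with the lower reaction energy between the separate, relaxed molecules of the two sides.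

Next come the geometry of the saddle point and the charges on its atoms. For these, the charges are IAO charges and the bond orders are of Wiberg's kind, in the IAO basis, at B3LYP-D3(BJ)/def2-SVP. How near has C6 come to C7 at that point? In rising order of the length of C6-C7 at the transition state: the dimethoxymethyl member, 2.22 Å; the cyclobutyl member, 2.42 Å, and the propyl member, 2.42 Å, about the same; the 3,5-difluorophenyl member, 2.55 Å. Does the C6-C7 distance go along with the barrier here? Among the four members, in every pair that differs in both, the lower barrier in electronic energy above the separated molecules at ωB97M-V/def2-TZVP//B3LYP-D3(BJ)/def2-SVP in the gas phase goes with the shorter C6-C7 distance at the transition state; in one further pair the barrier differs though that distance does not.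

The other new bond, C9-O1, needs its own look. The optimised structures have C9-O1 at 1.89 Å at the transition state of the dimethoxymethyl member and C9-O1 at 1.63 Å at the transition state of the 3,5-difluorophenyl member. The two remaining structures have C9-O1 at 1.66 Å at the transition state of the cyclobutyl member and C9-O1 at 1.67 Å at the transition state of the propyl member. How evenly do the two new bonds share the work? At the transition state of the dimethoxymethyl member, C9-O1 and C6-C7 are about equally far along. C9-O1 is further along than C6-C7 at the transition state of the 3,5-difluorophenyl member. And where on the path does the saddle point lie? The transition state is early in all four members.

One question remains: how is charge spread over the reacting atoms? For the aldehyde oxygen, in rising order of the charge on O1 at the transition state: the dimethoxymethyl member, -0.41 e; the propyl member, -0.33 e, and the cyclobutyl member, -0.32 e, and the 3,5-difluorophenyl member, -0.31 e, about the same. On the ketene carbons the dimethoxymethyl structure carries -0.38 e on C6 at the transition state of the dimethoxymethyl member and 0.46 e on C9. The fluorinated aryl structure carries -0.40 e on C6 at the transition state of the 3,5-difluorophenyl member and 0.44 e on C9.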